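`Fc1c(F)c(F)c([C:1]#[N+:9][S-:7])c(F)c1F.FC(F)(F)[C:4]#[CH:2]`

C1-C4 and S7-C2 are the two bonds that have to form, and no bond breaks. C1-N9 and C4-C2, each drawn as a triple bond in the starting molecules, stand as ring bonds in the product. The whole change is `Fc1c(F)c(F)c([C:1]#[N+:9][S-:7])c(F)c1F.FC(F)(F)[C:4]#[CH:2]>>Fc1c(F)c(F)c(-[c:1]2[n:9][s:7][cH:2][c:4]2C(F)(F)F)c(F)c1F`.

The molecule that supplies C1, N9 and S7 is `Fc1c(F)c(F)c([C:1]#[N+:9][S-:7])c(F)c1F`. Its reacting part is a chain of three atoms: C1 is triple-bonded to N9, and N9 is singly bonded to S7, with a formal positive charge on N9 and a formal negative charge on S7. C1 carries a pentafluorophenyl group. This group is a six-membered carbon ring with fluorine on five of its carbons, and its sixth carbon is the point of attachment. The other molecule, `[CH:2]#[C:4]C(F)(F)F`, has a chain of three carbons. C2 and C4 are joined by a triple bond, C2 carries one hydrogen, and C4 carries a trifluoromethyl group.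

As drawn, the carbon end of the three-atom chain, C1, joins the carbon bearing the trifluoromethyl group, C4. The sulfur end, S7, joins the carbon bearing the hydrogen, C2. N9 and S7 stay bonded to each other. The atoms of the new ring therefore run C1, N9, S7, C2, C4 and back to C1.

The product is `Fc1c(F)c(F)c(-[c:1]2[n:9][s:7][cH:2][c:4]2C(F)(F)F)c(F)c1F`, an isothiazole: a five-membered ring of three carbons, one nitrogen and one sulfur. It holds every atom of the two starting molecules. The pentafluorophenyl group stays on C1, which now stands between N9 and C4. The trifluoromethyl group stays on C4, which stands between C1 and C2. The hydrogen stays on C2, the ring neighbour of S7. N9 and S7 carry no substituent.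

As drawn, this reaction is a 1,3-dipolar cycloaddition of a nitrile sulfide to an alkyne; a card of that class is counted over 59 such reactions that we have computed ourselves, each with a path that joins its two ends; all of them are computed here along the path that bonds the substituted carbon of the alkyne to the carbon end of the dipole, and vary in the group on the nitrile sulfide's carbon and in the group on the triple bond. At ωB97M-V/def2-TZVP//B3LYP-D3(BJ)/def2-SVP in the gas phase, all energies are electronic; a barrier counts from the separated molecules. The card's barriers have a median of 6.8 kcal/mol; eight of ten lie between 5.0 kcal/mol and 13.3 kcal/mol. With each member left out in turn, the median of the others misses its barrier by 3.2 kcal/mol on the mean and comes within two kcal/mol for 37% of them. Left out in its turn, this reaction is given 7.2 kcal/mol. Calculated, the barrier is 5.0 kcal/mol. This barrier lies at the lower edge of the span in which eight of ten of the card's barriers lie. The estimate missed by 2.2 kcal/mol, too high; that is smaller than the card's mean error of 3.2 kcal/mol. At the saddle point, for C1-C4 the card's middle eight tenths run from 2.31 Å to 2.45 Å, the card's estimate is 2.40 Å, the calculated length 2.40 Å; for S7-C2 the card's middle eight tenths run from 2.55 Å to 2.75 Å, the card's estimate is 2.65 Å, the calculated length 2.64 Å. The saddle point is early, judged by how far the bond changes have come.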